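For the step `FC(F)(F)[C:9]1=[C:2](c2cccnc2)[CH2:1][N:5]=[N:6][CH2:8]1>>FC(F)(F)[C:9]([C:2](c1cccnc1)=[CH2:1])=[CH2:8].[N:5]#[N:6]`, what is each molecule, which bonds change between which atoms, and what barrier does the calculation give?

As drawn, from left to right, this step is a retro-Diels-Alder loss of dinitrogen from a 3,6-dihydropyridazine to a diene.

A trifluoromethyl group sits on C9 and a pyridine ring sits on C2, bonded through the ring carbon meta to its nitrogen. Next to these two substituted carbons stand the methylene carbons C8 and C1, which carry two hydrogens each. The reactant `FC(F)(F)[C:9]1=[C:2](c2cccnc2)[CH2:1][N:5]=[N:6][CH2:8]1` is a six-membered ring with its atoms in the order C1, C2, C9, C8, N6, N5. C2 and C9 share the carbon-carbon double bond of the ring, and N5 and N6 share its nitrogen-nitrogen double bond. Neither nitrogen bears a hydrogen, and each is joined to one methylene carbon: N5 to C1 and N6 to C8. The product `[CH2:1]=[C:2]([C:9](=[CH2:8])C(F)(F)F)c1cccnc1` is an open chain in which the methylene ends C1 and C8 are attached to the inner pair C2 and C9. The other product, `[N:5]#[N:6]`, is dinitrogen, made up of N5 and N6. Two bonds break, C1-N5 and C8-N6. C1-C2 rises to a double bond, C9-C8 rises to a double bond, C2-C9 drops to a single bond, and N6-N5 rises to a triple bond.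

The structures are the gas-phase ones throughout, and a solvent model is laid on them in single-point calculations; all barriers rest on electronic energies from B3LYP-D3(BJ)/def2-SVP; the zero of every barrier is the reactant at its lowest located minimum. For this step a barrier of 12.3 kcal/mol in a conductor-like polarizable continuum model of acetonitrile stands beside one of 13.3 kcal/mol in the SMD (solvation model based on density) continuum model of acetonitrile; that makes a shift of +1.0 kcal/mol. Across the 345 steps counted in this class, a median shift of +0.7 kcal/mol is found, and a span of +0.5 kcal/mol to +0.9 kcal/mol for eight of ten; this step, itself counted, lies above that span. With a further step of the class in view, the estimate of the barrier in the SMD model of acetonitrile is the value in the conductor-like model of acetonitrile plus 0.7 kcal/mol, plus or minus 0.2 kcal/mol (so far does the span reach from its median); no error of a continuum model is in that margin, only the spread of the shift. Taking this step as the case, 12.3 kcal/mol plus 0.7 kcal/mol is 13.0 kcal/mol, while the SMD model of acetonitrile gives 13.3 kcal/mol; the gap, 0.3 kcal/mol, lies outside the margin; the barrier in the conductor-like model of acetonitrile, left as it is, lies 1.0 kcal/mol from the value computed in the SMD model of acetonitrile.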